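The drawn structures come first: `CC(C)(C)c1c2c(cc(c1)C(C)(C)C)[C@](C(=O)O2)([OH:7])C(F)(F)F.c1cn(c[n+:5]1[C:6](=O)C)C.[O-:8]C(C(C)C)=O>>c1c(C(C)(C)C)cc(c2OC([C@](C(F)(F)F)([O:7][C:6](C)=O)c12)=O)C(C)(C)C.C(=O)(C(C)C)[OH:8].c1[n:5]cn(C)c1`. On the left, O7 carries H7 and sits on a ring carbon that also bears the trifluoromethyl group, the carbonyl carbon of the ring ester and the aryl ring. That aryl ring bears two tert-butyl groups. C6 is the carbonyl carbon of an acetyl group, and it is bonded to N5 of a methylimidazolium ring, where the formal positive charge is drawn. O8 belongs to the carboxylate of the isobutyrate and carries the formal negative charge.

In kind, the step is an acyl transfer from an acyl imidazolium ion to an alcohol, with a carboxylate taking the proton.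

Which bonds have to change? O7-C6 forms and H7-O8 forms, while C6-N5 breaks and O7-H7 breaks. In the products O7 bears the acetyl group, the isobutyrate has become isobutyric acid, and N5 is a neutral ring nitrogen of methylimidazole.

What would one expect from the structures? The forecaster was given the structures, the changing bonds, the method and what was asked, and no number. The forecaster reasoned that the hydroxyl oxygen would be a poor nucleophile but a fairly acidic one. It expected the carboxylate to pull H7 off O7 as O7 attacked C6. The forecaster reasoned that neutral methylimidazole should be an excellent leaving group from the cationic acyl species. It expected C6-N5 to be clearly stretched at the saddle point. It expected O7-C6 to stand at a similar stage, since the electron-poor oxygen would need to approach closely. The forecaster expected the activated acyl group and the strong base to lower the barrier. It reasoned that the weak nucleophile and the loss of ion-pair binding would raise it.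

How long are the reacting bonds? The reactant side shows a C6-N5 distance of 1.46 Å in the path's first minimum and an O7-H7 distance of 1.03 Å at the path's start. The saddle point shows 2.00 Å for O7-C6 and 1.05 Å for H7-O8 and 1.50 Å for C6-N5 and 1.48 Å for O7-H7. For the forming carbon-oxygen contact, the forecast of 1.75 Å for O7-C6 lay 0.25 Å too short. The forecast of 1.75 Å for C6-N5 proved 0.25 Å too long. The product side shows O7-C6 at 1.36 Å at the path's end and an H7-O8 distance of 1.02 Å at the end of the path.

The bond orders are Wiberg values, from GFN2-xTB. The acetyl carbon C6 shows an O7-C6 bond order of 0.31 in the transition state and a C6-N5 bond order of 0.84. H7 shows an H7-O8 bond order of 0.67 and an O7-H7 bond order of 0.16.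

What does the step cost in energy? Barriers count from the minimum at the start of the path, in gas-phase electronic energy; in that minimum the molecules lie together as one complex. Both geometries and energies were taken from a neural network potential named OrbMol v2. The potential was built to copy ωB97M-V/def2-TZVPD. The electronic energies were corrected by a small network taught on similar steps at the potential's target DFT level. The computation finds a 13.3 kcal/mol barrier. The blind guess of 13.0 kcal/mol for the barrier lay 0.3 kcal/mol too low. The balance of the whole step is a -14.3 kcal/mol reaction energy from the first minimum to the last, where the products lie together as one complex. The barrier starts from one arrangement and conformer of the partners, and a lower one may exist. Zero-point energy is not part of the electronic energies, while a hydrogen moves in this step. Not drawn is a hydrogen bond at the end, from the former H7 to N5. At the end of this path the imidazole has left the carbon; a shallow tetrahedral adduct on the way is not ruled out at the reference level.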